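On the left of the drawing, `COC(OC)c1ccc[c:6]([N+:7]#[C-:5])c1`, a benzene ring carries an isocyano group on C6 and a dimethyl acetal at the position meta to it; on the right, `COC(OC)c1ccc[c:6]([C:5]#[N:7])c1`, the same ring and acetal carry a cyano group on C6.

As drawn, from left to right, this step is a rearrangement of an isocyanide to a nitrile.

Each side is a single molecule, and the two molecules are built from the same atoms, connected differently. Reading the left-hand structure as a synthetic chemist does, the ring carbon C6 is bonded to the nitrogen N7. That nitrogen carries a formal plus charge, and the formal minus charge stands on the terminal carbon C5, which has no hydrogen on it. In the right-hand structure the ring carbon C6 is bonded to C5, and N7 is now the terminal atom. The drawing of this molecule shows no formal charges at all. One bond forms and one breaks. C6-C5 is the new bond on the product side, and it ties the ring directly to carbon. C6-N7 is lost, and the ring has no bond to nitrogen on that side. The reacting atoms are C6 in the ring and the two atoms of the group attached to it.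

The class is one in which one molecule becomes another; geometries, harmonic frequencies and energies are all computed at B3LYP-D3(BJ)/def2-SVP in the gas phase; a reaction energy here is the product side's energy less the reactant side's, taken between the reactant and the product, each at its lowest located minimum; free energies are for ideal gases at 298.15 K, each species at 1 atm. For this step the calculation gives a reaction energy of -19.3 kcal/mol in electronic energy and of -18.9 kcal/mol in free energy: its correction is +0.4 kcal/mol. +0.1 kcal/mol is the entropy term by itself: with the count of molecules unchanged, translation carries over and rotation nearly so; the remaining +0.3 kcal/mol of the correction comes from zero-point energy and thermal enthalpy. Over 14,077 computed steps of every class in which one molecule becomes another (up to 26 non-hydrogen atoms), the corrections centre on a median of 0.0 kcal/mol, with four in five between -1.7 kcal/mol and +2.8 kcal/mol; without a class to go by, the estimate is the electronic reaction energy itself, give or take 2.8 kcal/mol. The 192 steps counted for this class have their median correction at +0.4 kcal/mol, and four in five of the corrections lie between +0.1 kcal/mol and +0.5 kcal/mol; this step's own correction lies inside that range. Knowing the class sharpens the estimate: add 0.4 kcal/mol to the electronic reaction energy of a further step to reach the one in free energy, margin 0.3 kcal/mol (how far that range reaches from its median); neither margin says how accurate a reaction energy is at this level: each measures the spread of the correction. Here the rule by the count of molecules leaves -19.3 kcal/mol as it stands, and the calculation gives -18.9 kcal/mol: a gap of 0.4 kcal/mol, inside that rule's margin of 2.8 kcal/mol. The class's rule on this step: -19.3 kcal/mol plus 0.4 kcal/mol gives -18.9 kcal/mol, which is the computed value to the tenth; on this step the class's rule is the closer of the two.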